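Two groups sit on a benzene ring in the structures as drawn: `COC(OC)c1cc[c:1]([N+:9]#[C-:6])cc1>>COC(OC)c1cc[c:1]([C:6]#[N:9])cc1`.

As drawn, from left to right, this step is a rearrangement of an isocyanide to a nitrile.

What stands at the reacting atoms? C1 is the ring carbon that bears N9, and its two ring neighbours each carry a hydrogen. N9 is joined to C1 and, by a triple bond, to C6. N9 carries a formal positive charge and C6 a formal negative charge. C6 is the terminal atom of this group and bears nothing else.

What stands elsewhere on the ring? The ring has six carbons and two substituents, placed opposite each other. The ring carbon opposite C1 bears a carbon with one hydrogen and two methoxy groups. Two ring carbons lie between that position and C1 on either way round the ring. This second substituent has the same connections on both sides of the arrow.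

Which bonds change? Two bonds change: C1-N9 breaks and C1-C6 forms. The bond between N9 and C6 stands outside these changes, and the two atoms are joined by a triple bond on both sides of the arrow. The ring position stays occupied by the same two-atom unit, and the end of that unit held by C1 is what differs.

What is new in the product? The new bond is C1-C6. C1 now bears C6, and N9 is now the terminal atom. The formal charges of the reactant are gone from the drawing.

Electronic energies in the gas phase, barriers from the reactant at its lowest located minimum; both levels on geometries from B3LYP-D3(BJ)/def2-SVP.

The barrier of this step: 41.9 kcal/mol at B3LYP/def2-SVP; 42.2 kcal/mol at B3LYP-D3(BJ)/def2-SVP; the move, +0.3 kcal/mol.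

Eight of ten of the 192 steps of its class computed alike show a move between -0.1 kcal/mol and +0.4 kcal/mol, with a median of +0.2 kcal/mol: this step lies inside that span.

Between B3LYP/def2-SVP and B3LYP-D3(BJ)/def2-SVP the class's median move is small, +0.2 kcal/mol: on a next step of this class computed alike it is the allowance that counts: 0.3 kcal/mol around the barrier at B3LYP/def2-SVP with the median added, as in eight of ten or more of these steps.

On this step itself 41.9 kcal/mol with the median added gives 42.1 kcal/mol, 0.1 kcal/mol from the 42.2 kcal/mol at B3LYP-D3(BJ)/def2-SVP: within that allowance.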